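`c1ccc([C:7]#[N+:5][N-:9][C:6](c2ccco2)=[CH2:1])cc1>>c1ccc([C:7]2=[N:5][N:9]=[C:6](c3ccco3)[CH2:1]2)cc1`

`FC(F)[C:6](=[CH2:1])[N-:9][N+:5]#[C:7]c1ccccc1>>FC(F)[C:6]1=[N:9][N:5]=[C:7](c2ccccc2)[CH2:1]1`

The pair shown is made of two reactions of a single class: from left to right as drawn, a 1,5-electrocyclisation of an N-vinyl nitrile imine each time.

One swap separates the two drawings: the group on C6 is a furan ring in the 2-furyl member, joined through the ring carbon next to its oxygen, and a carbon bearing two fluorines and one hydrogen in the difluoromethyl member. On the left-hand side of each reaction stands one open-chain molecule. Its terminal methylene carbon, C1, is double-bonded to C6; C6 is singly bonded to N9, N9 to N5, and N5 is triple-bonded to C7, which carries a phenyl ring. N9 bears a formal negative charge and N5 a formal positive one. On the right-hand side stands one neutral molecule with a five-membered ring, two neighbouring nitrogens among its ring atoms. For both members alike, the right-hand side has one bond that the left-hand side lacks: C7-C1, which closes the ring. N9-C6 rises to a double bond. C6-C1 drops to a single bond. C7-N5 is drawn triple on the left and double on the right. None of the links in the open chain is gone, and both formal charges are. The changed group sits directly on C6, an atom whose bonds change, and C6 is the neighbour of C1, one end of the new bond. On the left-hand side, C6 is the alkene carbon joined to N9. On the right-hand side, it is the ring carbon between N9 and C1.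

Reaction energies are ranked with their signs, the more negative being the lower, and not ranked at 1.0 kcal/mol or less apart; the reaction energies compared are electronic ones, from the single level B3LYP-D3(BJ)/def2-SVP; both reaction energies are defined alike: the difference between the reactant and the product, each at its lowest located minimum, with the left-hand side subtracted; structures are not part of the comparison: reactants and products are the gas-phase ones in both media.

In the gas phase, -41.3 kcal/mol is computed as the reaction energy of the 2-furyl member, -38.7 kcal/mol as that of the difluoromethyl member; the two differ by 2.6 kcal/mol, with the 2-furyl member the lower.

The 2-furyl member has a reaction energy of -44.5 kcal/mol in a conductor-like polarizable continuum model of acetonitrile, the difluoromethyl member one of -41.7 kcal/mol: a difference of 2.8 kcal/mol, and the 2-furyl member lies lower.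

Subtracting the 2-furyl member's reaction energy from the difluoromethyl member's gives the energy of a formal exchange: the difluoromethyl member's reaction forwards, the 2-furyl member's backwards.

As the medium changes, the 2-furyl member's reaction energy shifts by -3.2 kcal/mol, the difluoromethyl member's by -3.0 kcal/mol; the difference reads +2.6 kcal/mol in the gas phase and +2.8 kcal/mol in the conductor-like model of acetonitrile and so changes by 0.2 kcal/mol.

Within the class (86 counted pairs from 59 reactions), the median sizes are 3.5 kcal/mol for the shift of a reaction energy and 0.5 kcal/mol for the change of a difference; in eight pairs out of ten the change stays at 1.0 kcal/mol or less; ranking is possible in the gas phase for 54 pairs: in the conductor-like model of acetonitrile the ranking comes out the same in 44, opposite in none, too close to call in 10; this pair is part of that count.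

For one more pair from the class, the difference in the conductor-like model of acetonitrile can be put equal to the one in the gas phase, a rule that is off by 1.0 kcal/mol or less eight times out of ten; the ranking is kept in 44 of 54 ranked pairs; the 0.5 kcal/mol of a difference compares with 3.5 kcal/mol for a reaction energy on its own: at least double; the 1.0 kcal/mol reflects how the differences scatter, not how accurate the continuum model is.

Held against that rule, this pair's difference changes by 0.2 kcal/mol, within the rule's 1.0 kcal/mol; the 2-furyl member stays the lower member, in the gas phase and in the conductor-like model of acetonitrile.

How often such an estimate holds was counted on some computed cases of the class; for further cases it may hold less often.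

B3LYP-D3(BJ)/def2-SVP puts the gas-phase reaction energies too high: on the same geometries ωB97M-V/def2-TZVP gives -51.4 kcal/mol for the 2-furyl member and -50.5 kcal/mol for the difluoromethyl member. By those values the two reaction energies are too close to rank.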